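Look at the atoms that react in `COC(=O)C[C:2]#[N+:7][S-:9].[CH2:3]=[O:8]>>COC(=O)C[C:2]1=[N:7][S:9][CH2:3][O:8]1`: C2 carries a methylene group, which in turn carries the methyl ester group. N7 sits between C2 and S9, with a formal plus charge on N7 and a formal minus charge on S9. C3 carries two hydrogens and is double-bonded to O8. Partner A is `COC(=O)C[C:2]#[N+:7][S-:9]`, which bears C2, N7 and S9, and partner B is `[CH2:3]=[O:8]`, which bears C3 and O8.

The step drawn here, read from left to right, is a 1,3-dipolar cycloaddition of a nitrile sulfide to a carbonyl group.

C2-O8 and S9-C3 are the two new bonds. O8-C3 drops to a single bond, and C2-N7 is drawn triple on the left and double on the right. The product is a ring of five atoms: C2, N7, S9, C3 and O8.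

Is there an intermediate on the way to that ring? The path runs in one stage. What does the saddle point look like? The optimised structure has lengths of 2.00 Å for C2-O8 and 2.52 Å for S9-C3 at the transition state. In the finished ring the calculation has a C2-O8 distance of 1.36 Å at the product end of the path and an S9-C3 distance of 1.86 Å.

How far have the bonds come? Here, bond orders are Wiberg bond orders in the IAO basis and charges are IAO charges, at B3LYP-D3(BJ)/def2-SVP. The new bonds show C2-O8 with a bond order of 0.27 at the transition state and S9-C3 with a bond order of 0.41. The two multiple bonds show C2-N7 with a bond order of 2.27 and O8-C3 with a bond order of 1.57. Averaged over the new pair, the two forming bonds have made 33% of their change in bond order on average. The saddle point is early.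

Which partner gives electrons on the way there? In the calculation, partner A has given up 0.17 e of charge at the transition state, and partner B has taken up 0.17 e of charge at the transition state.

Now the energies. Throughout, the setting, unless another is named: electronic energy, ωB97M-V/def2-TZVP//B3LYP-D3(BJ)/def2-SVP, the gas phase, with a barrier measured from the separated molecules. What does it cost to bend each partner into shape? In the computed structures, the electronic distortion energy of partner A at B3LYP-D3(BJ)/def2-SVP in the gas phase, 18.7 kcal/mol, is larger than that of partner B, 4.9 kcal/mol. Once the partners meet, the calculation finds an electronic interaction energy of -25.5 kcal/mol between the two distorted partners at the transition state at B3LYP-D3(BJ)/def2-SVP in the gas phase.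

How high is the climb? The calculation gives a 0.0 kcal/mol barrier in electronic energy above the separated molecules at ωB97M-V/def2-TZVP//B3LYP-D3(BJ)/def2-SVP in the gas phase. The same path also has an 8.5 kcal/mol barrier in electronic energy above the complex of the two partners at ωB97M-V/def2-TZVP//B3LYP-D3(BJ)/def2-SVP in the gas phase. Where does the step end? It ends at a reaction energy of -47.0 kcal/mol in electronic energy between the separate, relaxed molecules of the two sides at ωB97M-V/def2-TZVP//B3LYP-D3(BJ)/def2-SVP in the gas phase.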